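`C[C:9]1=[CH:5][CH2:11][CH:10]=[C:8](c2cc(F)cc(F)c2)[CH2:6]1`

Bonds first. H11-H6 forms, H11-C11 breaks, C6-H6 breaks: one bond made, two lost, and the two hydrogens leave as one molecule. The step as drawn: `C[C:9]1=[CH:5][CH2:11][CH:10]=[C:8](c2cc(F)cc(F)c2)[CH2:6]1>>C[c:9]1[cH:5][cH:11][cH:10][c:8](-c2cc(F)cc(F)c2)[cH:6]1.[H][H]`. As drawn, from left to right, this step is a loss of dihydrogen from a cyclohexa-1,4-diene to an arene.

Reading the left side: a six-membered ring with C5-C9 and C8-C10 drawn double, a methyl group on C9 and the difluorophenyl group on C8. C6 and C11 are the two ring methylene carbons, and each gives up one hydrogen. They share no bond: C5 and C9 lie between them on one side of the ring, C10 and C8 on the other. So H6 and H11 start on opposite sides of the ring. On the right side the ring is drawn as an arene, the methyl group and the difluorophenyl group stay where they were, and C6 and C11 keep one hydrogen each.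

This step has one saddle point, but what is its barrier? Which number do I quote, counted from where, and how far does it move from level to level?

Convention for everything below: the level is ωB97M-V/def2-TZVP//B3LYP-D3(BJ)/def2-SVP in the gas phase and the energies are given in electronic energy, unless something else is named; a barrier is counted from the reactant at its lowest located minimum. On that count the step faces a 50.0 kcal/mol barrier in electronic energy above the reactant at its lowest located minimum at ωB97M-V/def2-TZVP//B3LYP-D3(BJ)/def2-SVP in the gas phase.

Now the starting point. The left side holds one molecule, so there are no separated partners to count from. Taken along the path itself, the saddle point has a 50.0 kcal/mol barrier in electronic energy above the minimum at the reactant end of the path at ωB97M-V/def2-TZVP//B3LYP-D3(BJ)/def2-SVP in the gas phase.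

Next the level, with the geometries held fixed. With the saddle point and the minima on both sides kept as optimised at B3LYP-D3(BJ)/def2-SVP, the barrier in electronic energy above the reactant at its lowest located minimum in the gas phase comes to 46.5 kcal/mol at B3LYP-D3(BJ)/def2-SVP, 52.2 kcal/mol at M06-2X/6-31G(d), 46.4 kcal/mol at PBE0-D3(BJ)/def2-TZVP, 51.5 kcal/mol at ωB97X-D/6-311+G(d,p) and 50.0 kcal/mol at ωB97M-V/def2-TZVP. Now the shifts against the geometry's own level, one at a time. Going from B3LYP-D3(BJ)/def2-SVP to M06-2X/6-31G(d)//B3LYP-D3(BJ)/def2-SVP, in electronic energy in the gas phase, raises the barrier, counted from the reactant at its lowest located minimum, by 5.8 kcal/mol. Next, going from B3LYP-D3(BJ)/def2-SVP to PBE0-D3(BJ)/def2-TZVP//B3LYP-D3(BJ)/def2-SVP, in electronic energy in the gas phase, moves the barrier, counted from the reactant at its lowest located minimum, by 0.1 kcal/mol, which counts as about the same. And going from B3LYP-D3(BJ)/def2-SVP to ωB97X-D/6-311+G(d,p)//B3LYP-D3(BJ)/def2-SVP, in electronic energy in the gas phase, raises the barrier, counted from the reactant at its lowest located minimum, by 5.0 kcal/mol.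

Where does the step lead? The step has a reaction energy of 0.8 kcal/mol in electronic energy between the minima at the two ends of the path at ωB97M-V/def2-TZVP//B3LYP-D3(BJ)/def2-SVP in the gas phase. It also has a reaction energy of -1.4 kcal/mol in electronic energy between the minima at the two ends of the path at B3LYP-D3(BJ)/def2-SVP in the gas phase.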